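What could a forecaster see before any calculation? It saw the drawn step, `CCC[N:3](C)C.C[CH:7](C)[F:1]>>CCC[N+:3](C)(C)[CH:7](C)C.[F-:1]`, and the two bonds that change; it saw no energy, no length and no charge. N3 carries a propyl group and two methyl groups, and C7 carries two methyl groups, a hydrogen and F1. N3-C7 forms and C7-F1 breaks, so a neutral pair becomes a cation and a fluoride anion.

The step drawn here, read from left to right, is a Menshutkin reaction (an amine with an alkyl halide).

Partner A is `CCC[N:3](C)C`, which bears N3, and partner B is `C[CH:7](C)[F:1]`, which bears F1 and C7.

The forecaster reasoned that fluoride would leave reluctantly from a strong carbon-fluorine bond. It reasoned that the methyl groups on C7 and the alkyl groups on N3 would add to the cost of the approach. The forecaster judged that making charges from two neutral partners would be costly too. The forecaster judged that these costs would fix one figure for the barrier above the complex. It thought C7-F1 would be substantially stretched at the transition state because fluoride would depart reluctantly. The forecaster argued that N3-C7 would stay moderately long because the amine could not close in until C7-F1 had largely given way. The forecaster concluded that the transition state would be late, with the leaving bond expected to be more broken than the forming bond made.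

What has to be known first is where the atoms stand at the top of the path. How far does the breaking bond stretch? The calculation has C7-F1 at 1.44 Å at the reactant end of the path and C7-F1 at 2.06 Å at the transition state. The forecast of 1.90 Å for C7-F1 is 0.16 Å shorter than the calculated value.

And the forming bond? The optimised structures have N3-C7 at 1.56 Å at the product end of the path and N3-C7 at 2.25 Å at the transition state. The forecast of 2.10 Å for N3-C7 is 0.15 Å shorter than the calculated value and counts as a hit.

How straight is the line through the three reacting atoms? The geometry shows an angle N3-C7-F1 of 156° at the transition state.

Lengths are one measure; the bonding itself is another. Charges are IAO charges and bond orders are Wiberg bond orders in the IAO basis, at B3LYP-D3(BJ)/ma-def2-SVP (with p functions on hydrogen). On that scale the structure has a bond order of 0.33 for N3-C7 at the transition state and a bond order of 0.28 for C7-F1. What share of the whole change does that make? N3-C7 has made 38% of its change in bond order, and C7-F1 has made 68% of its change in bond order. The two forming and breaking bonds have made 53% of their change in bond order on average. The blind forecast that the transition state would be late does not hold: this is a central transition state.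

What happens on the atoms themselves? F1 goes from a charge of -0.40 e on F1 at the reactant end of the path to a charge of -0.78 e on F1 at the transition state. For the nitrogen, the calculation has a charge of -0.25 e on N3 at the reactant end of the path and a charge of -0.14 e on N3 at the transition state.

That leaves the cost, and a cost needs a convention. Unless something else is named, an energy here is a free energy (harmonic, 1 atm) at ωB97M-V/def2-TZVP on geometries from B3LYP-D3(BJ)/ma-def2-SVP (with p functions on hydrogen) in a conductor-like polarizable continuum model of acetonitrile, and a barrier is counted from the complex of the two partners; the geometries were optimised in that medium too. What does it take to bring each partner to its shape at the top, and what does the contact between them return? The 1.1 kcal/mol of electronic energy to distort partner A, the 37.4 kcal/mol of electronic energy to distort partner B and the electronic interaction energy of -16.7 kcal/mol between them add up to the barrier of 21.8 kcal/mol in electronic energy above the separated molecules at B3LYP-D3(BJ)/ma-def2-SVP (with p functions on hydrogen) in a conductor-like polarizable continuum model of acetonitrile.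

How do the two ends of the path compare? The step carries a reaction energy of 6.8 kcal/mol in free energy (harmonic, 1 atm) between the minima at the two ends of the path at ωB97M-V/def2-TZVP//B3LYP-D3(BJ)/ma-def2-SVP (with p functions on hydrogen) in a conductor-like polarizable continuum model of acetonitrile.

One question remains: how high is the climb from the complex? The step has to clear a barrier in free energy (harmonic, 1 atm) above the complex of the two partners at ωB97M-V/def2-TZVP//B3LYP-D3(BJ)/ma-def2-SVP (with p functions on hydrogen) in a conductor-like polarizable continuum model of acetonitrile that comes to 34.8 kcal/mol. The blind forecast of 33.0 kcal/mol for the barrier in free energy (harmonic, 1 atm) above the complex of the two partners at ωB97M-V/def2-TZVP//B3LYP-D3(BJ)/ma-def2-SVP (with p functions on hydrogen) in a conductor-like polarizable continuum model of acetonitrile lies 1.8 kcal/mol under the calculated value and counts as a hit.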